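The groups at the reacting atoms can be read off the reaction as drawn: `[BH3-:6][NH3+:7].N#Cc1cccc([C:2](C2CC2)=[O:4])c1>>[BH2:6][NH2:7].N#Cc1cccc([C@@H:2](C2CC2)[OH:4])c1`. The step drawn here, read from left to right, is a transfer of two hydrogens from an amine borane to a carbonyl group. In the amine borane `[BH3-:6][NH3+:7]`, B6 carries three hydrogens and a formal negative charge, N7 carries three hydrogens and a formal positive charge, and a single bond joins the two heavy atoms. Of those hydrogens, H6 on B6 and H7 on N7 are the two that react. The ketone `N#Cc1cccc([C:2](=[O:4])C2CC2)c1` has C2 double-bonded to O4, and C2 bears two carbon groups besides: a three-membered cyclopropyl ring and a benzene ring. That benzene ring carries a cyano group meta to C2. On the boron side, B6-H6 breaks and H6 passes to C2, where H6-C2 forms. On the nitrogen side, H7-N7 breaks and H7 passes to O4, where H7-O4 forms. C2-O4 drops to a single bond. One product is the alcohol `N#Cc1cccc([C@H:2]([OH:4])C2CC2)c1`, in which C2 carries the former H6, O4, the cyclopropyl ring and the benzene ring, four different groups drawn in one configuration. The other product is `[BH2:6][NH2:7]`, in which B6 and N7 each carry two hydrogens and neither atom bears a formal charge. The zero of every barrier is the separated molecules; no structure was relaxed in a solvent model: each such model acts on the gas-phase geometries as they are; one level serves throughout, B3LYP-D3(BJ)/def2-SVP, and the energies are electronic. This step's barrier stands at 2.3 kcal/mol in the gas phase and at 7.5 kcal/mol in a conductor-like polarizable continuum model of toluene: the change of medium shifts the barrier by +5.2 kcal/mol. Looking at all 62 counted steps of this class, the barrier shifts by a median of +5.3 kcal/mol, in eight of ten steps by +4.6 kcal/mol to +5.9 kcal/mol; this step, itself counted, lies within that span. If a further step of this class is in question, add 5.3 kcal/mol to its barrier in the gas phase to estimate the one in the conductor-like model of toluene; the margin on that is 0.7 kcal/mol (so far does the span reach from its median); the margin is as wide as the shift scatters in the class and says nothing of a model's accuracy. This step's barrier by the rule is 2.3 kcal/mol plus 5.3 kcal/mol, which is 7.6 kcal/mol; the calculation in the conductor-like model of toluene gives 7.5 kcal/mol; the two lie 0.1 kcal/mol apart, inside the margin; without the 5.3 kcal/mol of the rule the gap is 5.2 kcal/mol.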